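Look at the two molecules before anything else. In `Cl[C:2]#[N+:5][O-:6]` a chlorine sits on C2, C2 is triply bonded to N5, and N5 carries the formally negative O6. In `CC[C:8](C(=O)OC)=[CH2:7]` the alkene carbon C8 bears both an ethyl group and a methyl ester group, while C7 is a bare methylene end. What has to happen for `CC[C@:8]1(C(=O)OC)[C:2](Cl)=[N:5][O:6][CH2:7]1` to come out? C2-C8 forms and O6-C7 forms. In the same step C2-N5 drops to a double bond and C8-C7 drops to a single bond. At the saddle point the reacting atoms form a ring of five atoms, with the ester carbonyl group turned s-trans to the reacting C8-C7 double bond. You see that C8 ends up bonded to four carbon atoms in the product, next to the carbon that holds the chlorine.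

Now the questions you cannot read off a drawing. How high is the barrier? And how does that number differ when the energy is taken at another level on the same structures? Before you hear any energy, note the convention: the level is B3LYP-D3(BJ)/def2-SVP in the gas phase and the energies are given in electronic energy, unless something else is named; a barrier is counted from the separated molecules.

Start with the geometry's own level, where the saddle point lies at a barrier of 3.0 kcal/mol in electronic energy above the separated molecules at B3LYP-D3(BJ)/def2-SVP in the gas phase. What do the other levels say? Taking them name by name, you get a barrier of 9.6 kcal/mol in electronic energy above the separated molecules at B3LYP/6-31G(d)//B3LYP-D3(BJ)/def2-SVP in the gas phase. Next comes a barrier of 1.5 kcal/mol in electronic energy above the separated molecules at B3LYP-D3(BJ)/6-31G(d)//B3LYP-D3(BJ)/def2-SVP in the gas phase. Then you find a barrier of 8.0 kcal/mol in electronic energy above the separated molecules at M06-2X/6-311+G(d,p)//B3LYP-D3(BJ)/def2-SVP in the gas phase. After it stands a barrier of 7.8 kcal/mol in electronic energy above the separated molecules at ωB97X-D/6-311+G(d,p)//B3LYP-D3(BJ)/def2-SVP in the gas phase. The list closes with a barrier of 10.7 kcal/mol in electronic energy above the separated molecules at ωB97X-D/def2-TZVP//B3LYP-D3(BJ)/def2-SVP in the gas phase.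

Now set each of these against the geometry's own level, in the same order. In electronic energy in the gas phase, the change from B3LYP-D3(BJ)/def2-SVP to B3LYP/6-31G(d)//B3LYP-D3(BJ)/def2-SVP raises the barrier, counted from the separated molecules, by 6.5 kcal/mol. In electronic energy in the gas phase, the change from B3LYP-D3(BJ)/def2-SVP to B3LYP-D3(BJ)/6-31G(d)//B3LYP-D3(BJ)/def2-SVP lowers the barrier, counted from the separated molecules, by 1.6 kcal/mol. In electronic energy in the gas phase, the change from B3LYP-D3(BJ)/def2-SVP to M06-2X/6-311+G(d,p)//B3LYP-D3(BJ)/def2-SVP raises the barrier, counted from the separated molecules, by 5.0 kcal/mol. In electronic energy in the gas phase, the change from B3LYP-D3(BJ)/def2-SVP to ωB97X-D/6-311+G(d,p)//B3LYP-D3(BJ)/def2-SVP raises the barrier, counted from the separated molecules, by 4.8 kcal/mol. In electronic energy in the gas phase, the change from B3LYP-D3(BJ)/def2-SVP to ωB97X-D/def2-TZVP//B3LYP-D3(BJ)/def2-SVP raises the barrier, counted from the separated molecules, by 7.7 kcal/mol.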